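`COc1cccc(C[S:3]C)c1.C#C[CH2:9][Br:2]`

Start with what the drawing itself can vouch for. S3 carries a methyl group and a methylene link to a benzene ring, and that ring bears a methoxy group meta to the link. C9 is a methylene carbon with Br2 on it and a terminal alkyne next to it. The step as drawn is `COc1cccc(C[S:3]C)c1.C#C[CH2:9][Br:2]>>C#C[CH2:9][S@+:3](C)Cc1cccc(OC)c1.[Br-:2]`. As drawn, from left to right, this step is a bimolecular alkylation of a sulfide by an alkyl halide to a sulfonium salt. The new bond is S3-C9, and C9-Br2 is lost. S3 ends with three carbon neighbours and a formal positive charge, and Br2 ends as a bromide anion.

From these structures one would expect S3 to attack C9 from the side opposite Br2. The forecaster reasoned that S3 should be a moderately good neutral nucleophile. It reasoned that the alkyne next to C9 should spread the partial positive charge and lower the barrier. Bromide was thought to be a good leaving group. The forecaster expected that the polar medium would stabilise the separating charges. The path should have one stage, with one transition state and no intermediate. The forecaster concluded that the two bonds would change together. It judged that the transition state would be central.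

A sceptic asks for numbers before believing any of this, and first for their terms. Energies are given in electronic energy at B3LYP-D3(BJ)/ma-def2-SVP (with p functions on hydrogen) in a conductor-like polarizable continuum model of acetonitrile, unless something else is named, and a barrier is counted from the complex of the two partners; the geometries were optimised in that medium too. Likewise, bond orders are Wiberg bond orders in the IAO basis and charges are IAO charges.

Where does the transition state lie? The transition state lies at 47% of the stretch of the path in which the bonds change. How long are S3-C9 and C9-Br2 there, and what bond order does each carry? At 47% of the stretch of the path in which the bonds change the electronic energy at B3LYP-D3(BJ)/ma-def2-SVP (with p functions on hydrogen) in a conductor-like polarizable continuum model of acetonitrile is 10.9 kcal/mol above the complex of the two partners, with S3-C9 at 2.57 Å (bond order 0.33), C9-Br2 at 2.58 Å (0.40). For the place of the transition state on the way, the blind forecast that the transition state would be central holds: the two forming and breaking bonds have made 46% of their change in bond order at the transition state, on average: by that measure (under 40% early, over 60% late) it is central; where it lies on the way, in per cent of the stretch, is another measure.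

How high is the climb over C9? The calculation returns a 19.4 kcal/mol barrier in electronic energy above the complex of the two partners at ωB97M-V/def2-TZVP//B3LYP-D3(BJ)/ma-def2-SVP (with p functions on hydrogen) in a conductor-like polarizable continuum model of acetonitrile, and beside it stands a 10.9 kcal/mol barrier in electronic energy above the complex of the two partners at B3LYP-D3(BJ)/ma-def2-SVP (with p functions on hydrogen) in a conductor-like polarizable continuum model of acetonitrile. The blind forecast of 22.0 kcal/mol for the barrier in electronic energy above the complex of the two partners at B3LYP-D3(BJ)/ma-def2-SVP (with p functions on hydrogen) in a conductor-like polarizable continuum model of acetonitrile was 11.1 kcal/mol too high. As to the sequence, the blind forecast that the two bonds would change together along the path is one that the numbers lean against: the bond orders put the breaking of C9-Br2 ahead of the forming of S3-C9, though not by enough on every measure for a firm call. The forecast that the path would run in one stage holds: along the path the bonds change in one stage.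

And what has become of S3-C9 and C9-Br2 further along? At 75% of the stretch of the path in which the bonds change the electronic energy at B3LYP-D3(BJ)/ma-def2-SVP (with p functions on hydrogen) in a conductor-like polarizable continuum model of acetonitrile is 6.1 kcal/mol above the complex of the two partners, with S3-C9 at 2.25 Å (bond order 0.65), C9-Br2 at 2.86 Å (0.14). The point at 75% of that stretch is not the path's end: its energy stands 17.1 kcal/mol above the minimum at the product end of the path. The step as a whole comes to a -11.0 kcal/mol reaction energy in electronic energy between the minima at the two ends of the path at B3LYP-D3(BJ)/ma-def2-SVP (with p functions on hydrogen) in a conductor-like polarizable continuum model of acetonitrile.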